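`CC[C:8]#[N+:3][CH2-:7].FC(F)(F)[C:2]#[CH:6]`

The bonds change in a ring of five atoms: C8, N3 and C7 from one partner, C6 and C2 from the other. The first partner is `CC[C:8]#[N+:3][CH2-:7]`, a chain in which C8 carries an ethyl group and is drawn with a triple bond to the positively charged N3, while C7 is a methylene end with a formal negative charge. The second partner is `FC(F)(F)[C:2]#[CH:6]`, an alkyne whose C2 carries the trifluoromethyl group and whose C6 carries a hydrogen.

What has to happen for the product `CC[C:8]1=[N:3][CH2:7][CH:6]=[C:2]1C(F)(F)F` to appear? C8-C2 forms and C7-C6 forms, and with these two new bonds a five-membered ring closes. Inside the first partner, C8-N3 drops to a double bond. Inside the alkyne, C2-C6 drops to a double bond. The formal charges on N3 and C7 are gone in the product as drawn. The trifluoromethyl group ends up beside the ethyl-bearing carbon, on neighbouring ring atoms.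

Three things are open. Does the ring close in a single passage over one saddle point, or is there a stop on the way? Where on the path does the saddle point lie? And how do the two new bonds stand against each other there?

On the course of the reaction the calculation is plain: the path runs in one stage.

Before any bond is followed, one definition is needed: by bond order is meant the Wiberg bond order in the IAO basis. A convention for the energies is needed as well: what follows is electronic energy at B3LYP-D3(BJ)/def2-SVP in the gas phase wherever nothing else is named, with each barrier counted from the complex of the two partners.

Where is the top of the path? According to the computed path, the transition state comes at 20% of the stretch of the path in which the bonds change. Judged by how far the bond changes have come, the transition state is early.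

How high is that top? The climb comes out as a barrier of 1.6 kcal/mol in electronic energy above the complex of the two partners at B3LYP-D3(BJ)/def2-SVP in the gas phase. On the same geometries, the second method yields a barrier of 2.6 kcal/mol in electronic energy above the complex of the two partners at ωB97M-V/def2-TZVP//B3LYP-D3(BJ)/def2-SVP in the gas phase.

How do the two new bonds compare at the saddle point? One of them joins the two substituted carbons, the other joins the methylene end to the carbon that bears hydrogen. In the optimised structure, at the transition state, C7-C6 and C8-C2 are about equally far along.

Past the saddle point, the thing to watch is the pair of distances across the gap between the partners, and what the energy does while they change. A point in the middle of the stretch is worth a look: 50% into the stretch of the path in which the bonds change, the electronic energy at B3LYP-D3(BJ)/def2-SVP in the gas phase stands at 8.8 kcal/mol below the complex of the two partners; C8-C2 is 2.16 Å long (bond order 0.49), C7-C6 is 2.25 Å long (0.52).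

When does each new bond pass the midpoint of its own change? For the bond between the substituted carbons, C8-C2 reaches half of its change at 54% of the stretch of the path in which the bonds change. For the bond at the methylene end, C7-C6 reaches half of its change at 51% of that stretch.

What remains is the product end, where the ring atoms are linked all the way round. The quantities to read there are again the two lengths, the two bond orders and the energy: 99% into the stretch of the path in which the bonds change, the electronic energy at B3LYP-D3(BJ)/def2-SVP in the gas phase stands at 78.8 kcal/mol below the complex of the two partners; C8-C2 is 1.63 Å long (bond order 0.98), C7-C6 is 1.56 Å long (1.00).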